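`[CH2:9]=[N+:4]=[N-:7].N#CC[C:6]#[CH:5]`

The bonds to make run from C9 and N7 of `[CH2:9]=[N+:4]=[N-:7]` to C5 and C6 of `N#CC[C:6]#[CH:5]`. Look at what you have to work with. The triple bond offers two carbons, C5 with its hydrogen and C6 with the arm that ends in the cyano group, and the other molecule offers two ends, the methylene carbon C9 and the terminal nitrogen N7. Nothing on the drawing has to break outright. What becomes of the old bonds, then? C9-N4 drops to a single bond, and the triple bond C6-C5 ends as a double bond.

In how many ways can the two ends meet the two carbons? In two, and that is your fork. One path, drawn in full as `[CH2:9]=[N+:4]=[N-:7].N#CC[C:6]#[CH:5]>>N#CC[C:6]1=[CH:5][N:7]=[N:4][CH2:9]1`, closes C9-C6 and N7-C5, and the substituted carbon ends up joined to carbon. Its product is `N#CCC1=CN=NC1`. The rival path, drawn as `[CH2:9]=[N+:4]=[N-:7].N#CC[C:6]#[CH:5]>>N#CC[C:6]1=[CH:5][CH2:9][N:4]=[N:7]1`, closes C9-C5 and N7-C6, and the substituted carbon ends up joined to nitrogen. Its product is `N#CC[C:6]1=[CH:5][CH2:9][N:4]=[N:7]1`. Each product holds a ring of five atoms, with C5, C6, C9, N4 and N7 as its members.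

So you have three open questions. How far have the new bonds come at each transition state? How high is each barrier? And does one barrier stand clear of the other?

Take the substituted carbon at carbon path. Its saddle point shows C9-C6 at 2.24 Å and N7-C5 at 2.33 Å at the transition state of the substituted carbon at carbon path. For the bonding you need a measure too, and the bond orders are of Wiberg's kind, in the IAO basis, at B3LYP-D3(BJ)/def2-SVP. How much of each new bond is there? C9-C6 has covered 30% of the way to its product bond order at the transition state of the substituted carbon at carbon path, and N7-C5 has covered 23% of the way to its product bond order.

Now swap the two carbons. The saddle point of the rival path shows C9-C5 at 2.24 Å and N7-C6 at 2.37 Å at the transition state of the substituted carbon at nitrogen path. And the bonding? C9-C5 has covered 30% of the way to its product bond order, and N7-C6 has covered 20% of the way to its product bond order.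

With both geometries in hand, you can ask for the heights. Both paths start from the same two molecules. Energies are given in electronic energy at ωB97M-V/def2-TZVP//B3LYP-D3(BJ)/def2-SVP in the gas phase and a barrier is counted from the separated molecules, unless something else is named. On that footing, the barrier in electronic energy above the separated molecules at ωB97M-V/def2-TZVP//B3LYP-D3(BJ)/def2-SVP in the gas phase on the substituted carbon at carbon path, 14.8 kcal/mol, and that on the substituted carbon at nitrogen path, 14.4 kcal/mol, are about the same.

How wide is the gap? The barrier in electronic energy above the separated molecules at ωB97M-V/def2-TZVP//B3LYP-D3(BJ)/def2-SVP in the gas phase of the substituted carbon at nitrogen path and that of the substituted carbon at carbon path lie 0.4 kcal/mol apart, which counts as about the same. Can you name one path from this? The substituted carbon at nitrogen path and the substituted carbon at carbon path lie too close to name a winner.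

Where do the two saddle points stand along their paths? The transition state is early in both paths.

Now turn to the two rings. In `N#CC[C:6]1=[CH:5][N:7]=[N:4][CH2:9]1` the arm sits on the ring carbon bonded to C9, and in `N#CC[C:6]1=[CH:5][CH2:9][N:4]=[N:7]1` it sits on the ring carbon bonded to N7. What does the calculation give for these two ends of the reaction? The reaction energy in electronic energy between the separate, relaxed molecules of the two sides at ωB97M-V/def2-TZVP//B3LYP-D3(BJ)/def2-SVP in the gas phase on the substituted carbon at carbon path, -57.9 kcal/mol, is higher than that on the substituted carbon at nitrogen path, -60.9 kcal/mol.

You can set a second pair of barriers beside the ones you have seen, and the barrier in electronic energy above the separated molecules at B3LYP-D3(BJ)/def2-SVP in the gas phase on the substituted carbon at carbon path, 11.5 kcal/mol, and that on the substituted carbon at nitrogen path, 11.0 kcal/mol, are about the same.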